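Look at the chain with me before we ask anything of it. The reactant is `N/[N:9]=[C:3](N)\[C:1](O)=[CH:7]/N`. Read along the backbone: N9 is doubly bonded to C3 and carries an amino group of its own. C3 bears a second amino group and is joined by a single bond to C1. C1 holds the hydroxy group and is doubly bonded to C7, and C7 carries a hydrogen and yet another amino group. So every one of the four backbone atoms has a heteroatom substituent on it.

What has to happen to reach `N[N:9]1[C:3](N)=[C:1](O)[CH:7]1N`? The two ends of the chain meet: C7-N9 forms, and a ring of four atoms is drawn in the product. Along with that, C3-N9 drops to a single bond, C1-C7 drops to a single bond, and C3-C1 rises to a double bond. One new bond, three bonds that shift their order.

What would you say from the drawings alone? A forecaster who saw only these structures reasoned that the small ring would cost the molecule its conjugated chain. It thought that amino groups on both ends would offer no pairing of opposite character to ease the closure. It also argued that the twist of the two ends would interrupt the conjugation of both parts of the chain at once. From this the forecaster expected a high barrier. The forecaster reasoned that a costly closure should put the transition state late on the path. And it pictured bond formation and twisting as one continuous event, so the path should run in one stage through one saddle point.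

Now we walk the path. Two conventions come in here, and you need them only once. For the energies, barriers are counted from the minimum at the reactant end of the path; unless something else is named they are given in electronic energy, in the gas phase, at B3LYP-D3(BJ)/def2-SVP. For the bonding, the bond orders are of Wiberg's kind, in the IAO basis and the charges are IAO charges.

Keep your eye on the gap between the two chain ends, C7 and N9. On the way up, 27% into the stretch of the path in which the bonds change, the electronic energy at B3LYP-D3(BJ)/def2-SVP in the gas phase stands at 60.0 kcal/mol above the minimum at the reactant end of the path; C7-N9 is 2.50 Å long (bond order 0.22). Where should you look next? Stay with the same pair of atoms and move on to the region of the summit. There, 51% into that stretch the energy stands at 66.0 kcal/mol; C7-N9 is 2.25 Å long (bond order 0.46).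

How high is the summit itself? For the closure the path shows a barrier in electronic energy above the minimum at the reactant end of the path at B3LYP-D3(BJ)/def2-SVP in the gas phase that comes to 66.3 kcal/mol. A single-point check on the same geometries yields a barrier in electronic energy above the minimum at the reactant end of the path at ωB97M-V/def2-TZVP//B3LYP-D3(BJ)/def2-SVP in the gas phase that comes to 66.1 kcal/mol. On the height, then: the blind forecast of 40.0 kcal/mol for the barrier in electronic energy above the minimum at the reactant end of the path at B3LYP-D3(BJ)/def2-SVP in the gas phase was 26.3 kcal/mol too low.

Where on the path does the saddle point sit? The transition state comes at 47% of the stretch of the path in which the bonds change. As to its position, the blind forecast that the transition state would be late does not hold: judged by how far the bond changes have come, the transition state is central.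

One question is left: do the bond changes come in a single sweep or in separate episodes? The forecast that the path would run in one stage holds: along the path the bonds change in one stage.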